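Notes to self, reading the drawing as it stands: `C/[CH:8]=[CH:2]\N.N[CH2:5][CH:7]=O>>C[C@H:8]([C@H:2](N)[CH:7]=O)[CH2:5]N`. On the alkene, C8 carries a methyl group and one hydrogen, C2 an amino group and one hydrogen, and the two groups are drawn cis across the C2-C8 double bond. In the other molecule, C5 is a methylene carbon bearing an amino group, and it is bonded directly to C7, the aldehyde carbon, which has one hydrogen and the oxygen. Two carbon-carbon bonds form, a carbon-carbon bond breaks and a carbon-carbon double bond becomes a single bond: this pattern the step shares with the other members of its class, steps that start from two molecules, all from a public data set, all recomputed at one level. Membership goes by the changing bonds and by which of them share an atom, not by what else the molecules bear; the largest member has 10 non-hydrogen atoms. Now the same step by labels. The one bond that breaks is C5-C7, the link between the methylene carbon and the aldehyde carbon. Each of these two carbons gets a new partner on the alkene: C5-C8 forms at the methyl-bearing carbon, and C7-C2 forms at the amino-bearing carbon. C2-C8 drops to a single bond. At the saddle point C5, C7, C2 and C8 make a ring of four atoms. Two molecules enter and one leaves: the new chain runs C5, C8, C2, C7, with an aminomethyl group new on C8 and a formyl group new on C2, and both of these carbons are stereocentres as drawn. One level throughout, B3LYP-D3(BJ)/def2-SVP, gas phase, geometries and harmonic frequencies included; in this class two molecules meet at the saddle point; each barrier is taken from the separated molecules. Zero-point energy is what a molecule's vibrations keep at absolute zero; a barrier takes in its change from starting point to saddle point. +1.0 kcal/mol: that is the correction of this step, whose barrier is 60.5 kcal/mol in electronic energy and 61.5 kcal/mol with zero-point energy. 186 steps counted for the class: a median correction of +0.9 kcal/mol, four in five between +0.1 kcal/mol and +1.5 kcal/mol; this step's correction lies inside that range. On a further step of the class add 0.9 kcal/mol to the electronic barrier and keep a margin of 0.8 kcal/mol: that held in at least four of five counted steps. This step's own sum, 61.4 kcal/mol, misses the computed 61.5 kcal/mol by 0.1 kcal/mol: inside the margin.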